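`C[C:2](O[N:1](C)[C:9]#N)=[O:3]`

How far, and which way, is the barrier of a step like this one corrected, and what margin do I keep on a further step of its class?

Start with the ring of atoms in which the bonds change: at the saddle point, N1, C2, O3 and C9 form a ring of four atoms in the reaction `C[C:2](O[N:1](C)[C:9]#N)=[O:3]>>C[C@:2]1([O:3][C:9]#N)O[N:1]1C`. In this step a carbon-nitrogen bond forms, a carbon-oxygen bond forms, a carbon-nitrogen bond breaks and a carbon-oxygen double bond becomes a single bond; the steps of its class, steps that start from one molecule, taken from two public data sets and computed anew, all share this pattern of bonds between the same elements. In the steps of one class the same bonds change and the same ones share an atom; the members have at most 9 non-hydrogen atoms.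

The reactant is one open-chain molecule. C2 is the carbonyl carbon of an acetyl group: it bears a methyl group, the double-bonded O3 and a single-bonded oxygen that has no label. That oxygen links C2 to N1. N1 also bears a methyl group and C9, the carbon of the cyano group, whose triple bond runs to a nitrogen without a label. O3 is bonded to C2 alone. In the step, N1-C2 forms, directly joining the two atoms that the unlabelled oxygen links. C9-O3 forms, joining the cyano carbon to the carbonyl oxygen. N1-C9 breaks, and C2-O3 drops to a single bond. New in the product is a three-membered ring of C2, N1 and the unlabelled oxygen, and a cyanate group on C2, attached through O3.

Measured from the minimum at the reactant end of the path, the two barriers share one level, B3LYP-D3(BJ)/def2-SVP in the gas phase, which also gave geometries and harmonic frequencies; in this class one molecule passes through the saddle point. The energy that vibrations keep at absolute zero, the zero-point energy, differs between starting point and saddle point: that difference is added to the electronic barrier. A correction of -1.2 kcal/mol leads from this step's barrier of 75.8 kcal/mol in electronic energy to 74.6 kcal/mol with zero-point energy. Four in five of 104 counted steps of the class show a correction from -3.2 kcal/mol to -0.8 kcal/mol, median -1.8 kcal/mol; this step's correction lies inside that range. The rule to carry over: electronic barrier less 1.8 kcal/mol gives the barrier with zero-point energy, within 1.4 kcal/mol for at least four in five counted steps. What the median correction gives here, 74.0 kcal/mol, misses the computed 74.6 kcal/mol by 0.6 kcal/mol: inside the margin.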